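A: Start with the groups around the ring of `COC(=O)C[C:9]1=[CH:7][CH2:8]O[CH2:6]1`. C9 carries the side chain, a methylene joined to the ester group, and a double bond links C9 to C7, which bears one hydrogen.

B: And the other two ring carbons?

A: C8 and C6 are both methylene carbons, and both are bonded to the ring oxygen. C8 is also bonded to C7, and C6 to C9. The ring has five atoms, four carbons and one oxygen, and no atom carries a formal charge.

B: Where does the reaction touch that ring?

A: As drawn it runs `COC(=O)C[C:9]1=[CH:7][CH2:8]O[CH2:6]1>>COC(=O)C[c:9]1[cH:7][cH:8]o[cH:6]1.[H][H]`. One hydrogen leaves each methylene carbon: H8 from C8 and H6 from C6. Those two hydrogens are bonded to each other in the second product, `[H][H]`.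

B: Are C8 and C6 neighbours?

A: No. One way round the ring the oxygen lies between them, the other way C7 and C9.

B: Which bonds have to change, then?

A: Two bonds break, H8-C8 and C6-H6, and one forms, H8-H6. In the ring, C8-C7 rises to a double bond, C9-C6 rises to a double bond, and C7-C9 drops to a single bond. Each of C8 and C6 keeps one hydrogen, and C7 keeps its own.

B: What comes out, and does the side chain take part?

A: The ring of `COC(=O)C[c:9]1[cH:7][cH:8]o[cH:6]1` is a furan, with two double bonds and the oxygen still bonded to C6 and C8. The ester group stands one methylene away from C9, and none of its bonds is among those that change.

B: How high is the barrier to all this?

A: Energies are electronic, at B3LYP-D3(BJ)/def2-SVP; the barrier is counted from the minimum at the reactant end of the path; each number in a solvent rests on single points at the gas-phase geometries and is set against the gas phase; 0.5 kcal/mol or less counts as about the same. The calculation gives this step a barrier of 51.7 kcal/mol in the gas phase.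

B: In the conductor-like model acetonitrile raises the barrier by 0.1 kcal/mol and toluene leaves it unchanged to the tenth of a kcal/mol: both count as about the same as in the gas phase.

A: In SMD acetonitrile leaves the barrier unchanged to the tenth of a kcal/mol and toluene leaves it unchanged to the tenth of a kcal/mol: both count as about the same as in the gas phase.

B: Which of the two continuum models is used, the conductor-like one or SMD, moves the barrier by no more than 0.5 kcal/mol for either solvent.

A: By charge is meant the IAO charge.

B: The named atoms are the ring carbons C6, C7, C8 and C9 with H8 on C8 and H6 on C6, where H8-C8 and C6-H6 break, H8-H6 forms, C8-C7 and C9-C6 rise to double bonds and C7-C9 drops to a single bond.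

A: The named atoms bear 0.28 e less charge, whatever its sign, at the transition state than at the reactant end of the path. In every 100 steps computed alike whose named atoms bear over 0.10 e less charge, signs aside, at the transition state, acetonitrile in the conductor-like model lowers the barrier in 30, raises it in 35 and leaves it about the same in 35: this step belongs to the 35 with about the same barrier; in SMD acetonitrile leaves this step's barrier about the same.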